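`O=[C:3]1[O:2][C@@H:8]2[CH:11]=[CH:10][C@@:4]1(C(F)(F)F)[CH:1]=[C:6]2Br>>O=[C:3]=[O:2].FC(F)(F)[c:4]1[cH:10][cH:11][cH:8][c:6](Br)[cH:1]1`

`CC(C)(C)[C:6]1=[CH:1][C@:4]2(C(F)(F)F)[C:3](=O)[O:2][C@H:8]1[CH:11]=[CH:10]2>>O=[C:3]=[O:2].CC(C)(C)[c:6]1[cH:8][cH:11][cH:10][c:4](C(F)(F)F)[cH:1]1`

The pair shown is made of two reactions of a single class: from left to right as drawn, a retro-Diels-Alder loss of carbon dioxide from the bicyclic adduct of a 2-pyrone and an alkyne each time.

The single change between the two structures lies on C6: a bromine atom in the bromo member, a tert-butyl group in the tert-butyl member. The left-hand side of each reaction holds one molecule, a bicycle in which the six-membered carbocycle C1, C4, C10, C11, C8, C6 is spanned from C4 to C8 by a bridge of the carbonyl carbon C3 and the ring oxygen O2. The right-hand side holds two molecules: carbon dioxide, which contains C3 and O2, and a benzene ring made of the six carbocycle atoms. Two bonds are gone in both reactions, C4-C3 and C8-O2, and no pair of atoms unconnected on the left-hand side is bonded on the right-hand side. O2-C3 rises to a double bond. C4-C10, C4-C1, C11-C8 and C8-C6, single bonds on the left-hand side, gain double-bond character as bonds of the benzene ring. C10-C11 and C1-C6, double bonds on the left-hand side, are bonds of that ring on the right-hand side. On the left-hand side the varied group stands on C6, an atom of the double bond C1-C6 and the neighbour of C8, the atom that loses O2. On the right-hand side the group stands on the ring carbon C6, between C8 and C1, with C1 separating it from C4.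

The structures of reactants and products were optimised once, in the gas phase, and both media use them; both reaction energies are defined alike: the difference between the separate, relaxed molecules of the two sides, with the left-hand side subtracted; lower means further towards the negative; at 1.0 kcal/mol or less apart, two reaction energies are too close to call; what is compared throughout is the electronic reaction energy at B3LYP-D3(BJ)/def2-SVP. For the reaction energy in the gas phase the calculation returns -50.7 kcal/mol for the bromo member and -46.5 kcal/mol for the tert-butyl member; the two differ by 4.2 kcal/mol, with the bromo member the lower. In a conductor-like polarizable continuum model of acetonitrile, -48.2 kcal/mol is computed as the reaction energy of the bromo member, -43.4 kcal/mol as that of the tert-butyl member: a difference of 4.8 kcal/mol, and the bromo member lies lower. Run the tert-butyl member's reaction forwards and the bromo member's backwards, on paper: the energy of that exchange is the tert-butyl member's reaction energy less the bromo member's. Putting the conductor-like model of acetonitrile in place of the gas phase shifts the bromo member's reaction energy by +2.5 kcal/mol and the tert-butyl member's by +3.1 kcal/mol; with its sign, the difference is +4.2 kcal/mol before and +4.8 kcal/mol after the change, 0.6 kcal/mol apart. From 245 reactions of this class 326 pairs were formed and counted: signs aside, the median is 3.1 kcal/mol for a reaction energy's shift and 0.3 kcal/mol for a difference's change, and 0.5 kcal/mol bounds the change in eight pairs out of ten; ranking is possible in the gas phase for 247 pairs: in the conductor-like model of acetonitrile the ranking comes out the same in 234, opposite in none, too close to call in 13; that count includes this pair. Given a further pair from this class, no correction is applied: the difference in the gas phase is taken over in the conductor-like model of acetonitrile, and eight times out of ten that misses by 0.5 kcal/mol or less; the ranking is kept in 234 of 247 ranked pairs; one reaction energy alone shifts by 3.1 kcal/mol in the median, at least double the 0.3 kcal/mol of a difference; what is measured is the change of medium, not the error of the continuum model. Held against that rule, this pair's difference changes by 0.6 kcal/mol, outside the rule's 0.5 kcal/mol; in the gas phase as in the conductor-like model of acetonitrile, the lower reaction energy belongs to the bromo member.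

How often such an estimate holds was counted on some computed cases of the class; for further cases it may hold less often.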